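Which bonds have to be made and broken in `C(=C(\CC/[CH:7]=[N:6]\c1ccc(F)cc1)C)/CC(C)(/C=C/C(=O)CC)C.[C:10]([OH:11])([C@@H]1CCC[N:9]1/[CH:2]=[CH:5]/C)=O>>[C@H]1([C:10]([O-:11])=O)/[N+:9](=[CH:2]/[C@H:5]([C@@H:7]([NH:6]c2ccc(F)cc2)CC/C(C)=C/CC(/C=C/C(CC)=O)(C)C)C)CCC1`? Two bonds form: C7-C5, between the imine carbon and the enamine carbon that bears the methyl group, and N6-H11 on the imine nitrogen. One bond breaks: H11-O11, which holds the hydrogen of the acid group. C2-C5 turns into a single bond, N9-C2 turns into a double bond and C7-N6 becomes a single bond. In the product N9 carries a positive formal charge and O11 a negative one.

In kind, the step is an addition of a proline enamine to an imine.

How high is the saddle point of this step? And is that height one number, whichever kind of energy and whichever zero is quoted?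

For the height, gas-phase electronic energy is meant, measured from the separated molecules, unless noted. Both energies and geometries were computed with a neural network potential named OrbMol v2. The calculation places the saddle point at a 5.6 kcal/mol barrier in electronic energy above the separated molecules. The barrier is that of a single initial conformer.

What does the same saddle point show once free energy replaces the bare electronic energy? In the treatment of low modes after Grimme, each vibration's entropy lies between that of a harmonic oscillator and that of a free rotor, the softer the vibration, the closer to the rotor, while zero-point energy and enthalpy stay harmonic. The step then shows a 21.4 kcal/mol barrier in free energy (298 K and 1 atm, low modes treated after Grimme) above the separated molecules. The barrier from the separated molecules climbs by 15.8 kcal/mol as free energy takes the place of electronic energy.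

From where is the barrier counted? Two molecules offer two zeros: the molecules apart, and the pair held in one minimum. The second zero brings a 17.6 kcal/mol barrier in electronic energy above the partners' complex. Counting from the complex of both partners instead of the isolated molecules adds 12.0 kcal/mol to the electronic barrier. Its free-energy counterpart is a 19.4 kcal/mol barrier in free energy above the complex of the two partners.

Where does the step lead? In the product N6 bears the former H11, C5 is bonded to C7, and the ring nitrogen N9 is double-bonded to C2. The step has a reaction energy of -2.9 kcal/mol in electronic energy from one end of the path to the other (counted from the reactants' complex, not from the separated molecules). The potential mimics ωB97M-V/def2-TZVPD. The energy of the saddle point was lowered by three tenths of a kcal/mol, a shift fitted to DFT on steps of this kind. Zero-point energy is missing from the electronic energies, while a hydrogen moves in this step.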